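`O=[C:9](O)[CH:5]=[C:7](O)[OH:3]`

Two bonds have to break and one has to form. C9-C5 breaks, which frees the carboxylic acid carbon from the chain. C7-O3 breaks, which takes one hydroxyl group off the doubly hydroxylated carbon. C9-O3 forms, and that hands the hydroxyl group over to the departing acid carbon. In the starting material `O=[C:9](O)[CH:5]=[C:7](O)[OH:3]` the carbon C5 stands between C9 and C7, and O3 hangs on C7. The products are `O[C:7]#[CH:5]` and `O=[C:9](O)[OH:3]`. As drawn, the C7-C5 double bond of the starting material is a triple bond in the hydroxy alkyne. At the saddle point the reacting atoms C9, C5, C7 and O3 form a ring of four atoms. The saddle point and the minima on both sides of it were optimised at B3LYP-D3(BJ)/def2-SVP, and every other level is a single point on those geometries.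

A number for the climb always belongs to some level, and that leaves a practical reader with questions. How high is the barrier of this fragmentation? How much does the number move when the level changes? What does the dispersion term do to it?

A word on conventions comes ahead of any energy: what follows is electronic energy at B3LYP-D3(BJ)/def2-SVP in the gas phase wherever nothing else is named, with each barrier counted from the minimum at the reactant end of the path.

Take the dispersion term, where the calculation gives a clear answer: at B3LYP-D3(BJ)/def2-SVP, in electronic energy, the D3(BJ) dispersion term moves the barrier, counted from the minimum at the reactant end of the path, by 0.1 kcal/mol, which counts as about the same. Next comes the change of level with a triple-zeta basis, and here the calculation finds that, set against B3LYP-D3(BJ)/def2-SVP, M06-2X/def2-TZVP//B3LYP-D3(BJ)/def2-SVP lowers the barrier, counted from the minimum at the reactant end of the path, by 2.6 kcal/mol, both in electronic energy in the gas phase. For the remaining level the calculation finds that, set against B3LYP-D3(BJ)/def2-SVP, ωB97M-V/def2-TZVP//B3LYP-D3(BJ)/def2-SVP lowers the barrier, counted from the minimum at the reactant end of the path, by 4.1 kcal/mol, both in electronic energy in the gas phase.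

Now the barriers themselves, in the same order of levels. The calculation gives a barrier of 113.9 kcal/mol in electronic energy above the minimum at the reactant end of the path at B3LYP-D3(BJ)/def2-SVP in the gas phase. With the dispersion term left out it gives a barrier of 113.8 kcal/mol in electronic energy above the minimum at the reactant end of the path at B3LYP/def2-SVP//B3LYP-D3(BJ)/def2-SVP in the gas phase. The next single point gives a barrier of 111.3 kcal/mol in electronic energy above the minimum at the reactant end of the path at M06-2X/def2-TZVP//B3LYP-D3(BJ)/def2-SVP in the gas phase. The remaining single point gives a barrier of 109.8 kcal/mol in electronic energy above the minimum at the reactant end of the path at ωB97M-V/def2-TZVP//B3LYP-D3(BJ)/def2-SVP in the gas phase.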